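`CC[C:8]#[N+:4][O-:3].O=C1C=C(F)C(=O)[CH:5]=[CH:2]1`

The bonds change within a ring of five atoms: C8, N4 and O3 of `CC[C:8]#[N+:4][O-:3]`, and C2 and C5 of `O=C1C=C(F)C(=O)[CH:5]=[CH:2]1`. In the first molecule C8 carries an ethyl group and is drawn with a triple bond to N4, which bears a formal positive charge; O3, at the other end, bears the negative one. In the second molecule C5 and C2 are the two hydrogen-bearing carbons of one ring double bond, each next to a carbonyl group. The fluorine stands on the other double bond of that six-membered ring, which takes no part.

The product `CC[C:8]1=[N:4][O:3][C@@H:2]2C(=O)C=C(F)C(=O)[C@H:5]12` shows what has to happen. C8-C5 forms and O3-C2 forms, so a five-membered ring is fused onto the six-membered one. C8-N4 drops to a double bond, and C5-C2 drops to a single bond. N4-O3 is drawn single on both sides.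

Three questions are open. Where on the path does the transition state lie? How high is it? Do the bond changes come in one go, or with a pause between them?

Two conventions are needed for what comes next. For the bonds, by bond order is meant the Wiberg bond order in the IAO basis, by charge the IAO charge. For the energies, what follows is electronic energy at B3LYP-D3(BJ)/def2-SVP in the gas phase wherever nothing else is named, with each barrier counted from the complex of the two partners.

The place to look on the way up is the pair of gaps between the two molecules, one at the carbon end and one at the oxygen end of the three-atom unit. In the calculation, 27% into the stretch of the path in which the bonds change, the electronic energy at B3LYP-D3(BJ)/def2-SVP in the gas phase stands at 12.1 kcal/mol above the complex of the two partners; C8-C5 is 2.33 Å long (bond order 0.17), O3-C2 is 2.31 Å long (0.16).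

Where is the top? According to the computed path, the transition state comes at 42% of the stretch of the path in which the bonds change. Held against the whole course of the bond changes, judged by how far the bond changes have come, the transition state is early.

How high is it? The path's own summit is a 13.9 kcal/mol barrier in electronic energy above the complex of the two partners at B3LYP-D3(BJ)/def2-SVP in the gas phase. A single-point energy on the same geometries turns this into a 15.5 kcal/mol barrier in electronic energy above the complex of the two partners at ωB97M-V/def2-TZVP//B3LYP-D3(BJ)/def2-SVP in the gas phase.

How do the two new bonds stand beyond the top? For the carbon end, C8-C5 is half changed at 52% of the stretch of the path in which the bonds change. For the oxygen end, O3-C2 is half changed at 59% of that stretch.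

Is there a pause anywhere between the changes? The computed bond orders say that along the path the bonds change in one stage.

What remains is the product end, where the five atoms are a closed ring and the same two contacts can be looked at as bonds. There, 98% into the stretch of the path in which the bonds change, the electronic energy at B3LYP-D3(BJ)/def2-SVP in the gas phase stands at 16.8 kcal/mol below the complex of the two partners; C8-C5 is 1.57 Å long (bond order 0.91), O3-C2 is 1.60 Å long (0.83).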